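Student: For `CC(C)C[C:3]1=[C:5](C)[CH2:6]S[CH2:7]1>>CC(C)C[c:3]1[c:5](C)[cH:6]s[cH:7]1.[H][H]`, how high is the barrier, and how far does that number differ from one level of theory to another?

Tutor: Start with the bonds. H7-H6 forms, H7-C7 breaks and C6-H6 breaks. So H7 leaves C7, H6 leaves C6, and the two hydrogens end up joined in one small molecule. Each of these two carbons is bonded to the ring sulfur, and each keeps its other hydrogen. Now read the rest of the ring. C3 carries the isobutyl group, C5 carries the methyl group, and C3 and C5 share the one double bond of the reactant. Compare that with the product as drawn: C7-C3 and C5-C6 gain double-bond character, and C3-C5 drops to a single bond.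

As drawn, from left to right, this step is a loss of dihydrogen from a five-membered ring (a 1,4-elimination across the ring).

Two questions are open now. How high does the saddle point of this step stand above the reactant? And how far apart do the levels of theory put it? The saddle point and the minima on both sides were optimised at B3LYP-D3(BJ)/def2-SVP, and each other level is a single point on those geometries. One convention comes before any energy: what follows is electronic energy at B3LYP-D3(BJ)/def2-SVP in the gas phase, with each barrier counted from the reactant at its lowest located minimum, wherever nothing else is named.

The step has to pass a barrier of 60.4 kcal/mol above the reactant at its lowest located minimum, in electronic energy at B3LYP-D3(BJ)/def2-SVP in the gas phase. A single point on the same set of geometries gives a barrier of 68.0 kcal/mol above the reactant at its lowest located minimum, in electronic energy at M06-2X/6-31G(d)//B3LYP-D3(BJ)/def2-SVP in the gas phase. The remaining level brings a barrier of 65.6 kcal/mol above the reactant at its lowest located minimum, in electronic energy at ωB97X-D/def2-TZVP//B3LYP-D3(BJ)/def2-SVP in the gas phase.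

Now look at the two ends of the path, the reactant on one side and the two product molecules on the other. The step as drawn has a reaction energy that comes to 16.4 kcal/mol between the separate, relaxed molecules of the two sides, in electronic energy at B3LYP-D3(BJ)/def2-SVP in the gas phase. The second level assigns it a reaction energy that comes to 20.3 kcal/mol between the separate, relaxed molecules of the two sides, in electronic energy at M06-2X/6-31G(d)//B3LYP-D3(BJ)/def2-SVP in the gas phase. With the third level, the calculation arrives at a reaction energy that comes to 17.4 kcal/mol between the separate, relaxed molecules of the two sides, in electronic energy at ωB97X-D/def2-TZVP//B3LYP-D3(BJ)/def2-SVP in the gas phase.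

What remains is to set each single-point barrier against the barrier from the level of the geometry, in the same order. With B3LYP-D3(BJ)/def2-SVP as the reference, M06-2X/6-31G(d)//B3LYP-D3(BJ)/def2-SVP gives a barrier, counted from the reactant at its lowest located minimum, that is 7.6 kcal/mol higher, in electronic energy in the gas phase. With B3LYP-D3(BJ)/def2-SVP as the reference, ωB97X-D/def2-TZVP//B3LYP-D3(BJ)/def2-SVP gives a barrier, counted from the reactant at its lowest located minimum, that is 5.2 kcal/mol higher, in electronic energy in the gas phase.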